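In the reaction `Cl[C:2]#[N+:9][O-:5].O=C1C=C(Br)C(=O)[CH:8]=[CH:1]1>>O=C1C=C(Br)C(=O)[C@H:8]2[C:2](Cl)=[N:9][O:5][C@@H:1]12`, two bonds have to be made, C2-C8 and O5-C1, and none has to be broken. As drawn, from left to right, this step is a 1,3-dipolar cycloaddition of a nitrile oxide to an alkene.

The nitrile oxide, `Cl[C:2]#[N+:9][O-:5]`, is a chain of three reacting atoms. C2 sits at one end and carries a chlorine atom and a triple bond to N9. N9, in the middle, carries a formal positive charge, and O5, at the other end, carries a formal negative charge. The alkene partner, `O=C1C=C(Br)C(=O)[CH:8]=[CH:1]1`, is a bromobenzoquinone: a six-membered ring with two carbonyl groups across the ring from each other and two carbon-carbon double bonds between them. The bromine atom stands on one of these double bonds. The other double bond, C8-C1, carries one hydrogen atom on each of its carbons, and this is the bond that reacts. C8 is the alkene carbon whose carbonyl neighbour is bonded to the bromine-bearing carbon; C1 is bonded to the other carbonyl carbon.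

The carbon end of the nitrile oxide, C2, joins C8, and its oxygen end, O5, joins C1. C2-N9 drops to a double bond, C8-C1 drops to a single bond, and the formal charges on N9 and O5 are gone. The product, `O=C1C=C(Br)C(=O)[C@H:8]2[C:2](Cl)=[N:9][O:5][C@@H:1]12`, has a new ring running through C2, N9, O5, C1 and C8, fused to the six-membered ring along C8-C1. In it C2 bears the chlorine atom, and C8 and C1 are stereocentres, each bearing one hydrogen atom.

Both barriers are electronic energies in the gas phase, counted from the complex of the two partners, on geometries from B3LYP-D3(BJ)/def2-SVP. From the separated molecules this step's barrier at B3LYP-D3(BJ)/def2-SVP reads 1.0 kcal/mol; they first bind to a complex 8.7 kcal/mol below them, and from that complex the barriers here are counted. Keep basis-set superposition in mind: with a double-zeta basis, partners that sit close use each other's basis functions, so the complex and the saddle point both come out a few kcal/mol too low relative to the separated molecules. 9.7 kcal/mol at B3LYP-D3(BJ)/def2-SVP, 12.4 kcal/mol at ωB97M-V/def2-TZVP: this step's barrier moves by +2.7 kcal/mol between the two. The class's own record, 1,474 steps computed alike: a median move of +2.7 kcal/mol, eight of ten from +1.7 kcal/mol to +3.5 kcal/mol: this step lies inside that span. In eight of ten or more of these steps the class's median, added to the barrier at B3LYP-D3(BJ)/def2-SVP, gave the barrier at ωB97M-V/def2-TZVP to within 1.0 kcal/mol: on a next step of the class computed alike allow for that much. On this step itself 9.7 kcal/mol with the median added gives 12.4 kcal/mol, 0.0 kcal/mol from the 12.4 kcal/mol at ωB97M-V/def2-TZVP: within that allowance; with nothing added the two barriers lie 2.7 kcal/mol apart; this step is one of the 1,474 steps counted.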